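How high is the climb when the anisyl azide meets this alkyne, `C1[C@H](CN/C(NC[C:4]#[CH:1])=C/[N+]([O-])=O)COC1.[N-:6]=[N+:7]=[N:8]c1ccc(OC)cc1>>O1C[C@@H](CN/C(=C/[N+](=O)[O-])NC[c:4]2[n:8](-c3ccc(OC)cc3)[n:7][n:6][cH:1]2)CC1`, and how long are the forming bonds at the transition state?

On seeing these structures, the forecaster thought that neither partner would be strongly activated. The forecaster was given the drawings, the changing bonds, the method and the questions, but no number. In kind, the step is a cycloaddition of an azide to a terminal alkyne that gives the 1,5-triazole.

Look at the labels in your drawing. C1 is the terminal alkyne carbon and C4 the internal one, which carries the methylene group joined to an amine nitrogen. N8 is the azide nitrogen bonded to the anisyl ring, N7 the central one and N6 the terminal one. In the product C1-N6 and C4-N8 are new bonds, and the new ring holds C1, C4, N6, N7 and N8.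

Now back to the forecaster's reasons. The forecaster reasoned that the alkyne carried only a simple aminomethyl group and that a saturated carbon insulated the nitro-bearing unit from it. It judged that the methoxyphenyl group would change the azide's reactivity only mildly. It expected the barrier to be dominated by the cost of bending the azide and the alkyne, and it thought that bending the azide would be the largest part of that cost. The forecaster reasoned that the polar nitro-bearing unit and the aromatic ring would hold the partners in contact, and that much of this contact would be lost at the saddle point. It reasoned that such a loss should add to the barrier. It reasoned as well that the aryl group would sit near the alkyne substituent in this orientation, at some further cost.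

For the two forming bonds, the forecaster judged the terminal carbon C1 to be the more accessible partner, so the C1-N6 contact should advance further. It expected the aryl group on N8 and the substituent on C4 to keep C4-N8 longer.

Now the calculation. Behind both geometries and energies stands the neural network potential OrbMol v2. The potential approximates ωB97M-V/def2-TZVPD. Geometries and energies both include a correction from a small network trained on like steps at the potential's target DFT level. Barriers are counted from the complex of the two partners, in gas-phase electronic energy.

How high is the climb, then? The calculation returns a 24.0 kcal/mol barrier. The blind guess of 25.0 kcal/mol for the barrier was 1.0 kcal/mol too high. Next comes an energy change of -65.5 kcal/mol, from one end of the path to the other. Only one starting conformer and arrangement of the partners was followed.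

Turn now to the bonds themselves. GFN2-xTB yielded both the charges and the Wiberg bond orders. The saddle point shows a C1-C4 bond order of 2.55 in the transition structure, an N8-N7 bond order of 1.46 and an N7-N6 bond order of 2.05. Between the partners the same structure has a C1-N6 bond order of 0.32 and a C4-N8 bond order of 0.24.

For comparison, the product has C1-N6 of length 1.36 Å in the path's last minimum and C4-N8 measuring 1.36 Å at the product end of the path.

Return to the transition state for your question on the distances. The optimised structure has C1-N6 of length 2.06 Å in the transition structure. The forecast of 2.05 Å for C1-N6 proved 0.01 Å too short. The other new contact comes in with a C4-N8 separation of 2.19 Å at the saddle point. The forecast of 2.25 Å for C4-N8 proved 0.06 Å too long.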